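`COC(=O)[C:5]1=[C:1](OC(C)=O)[N:4](C)[C:8](=[O:9])[C:10]1=[O:2]`

The bonds to watch are N4-C8 and C8-C10, in the step as drawn: `COC(=O)[C:5]1=[C:1](OC(C)=O)[N:4](C)[C:8](=[O:9])[C:10]1=[O:2]>>COC(=O)[C:5](/[C:1](OC(C)=O)=[N:4]/C)=[C:10]=[O:2].[C-:8]#[O+:9]`. As drawn, from left to right, this step is a loss of carbon monoxide from a pyrrole-2,3-dione to an imidoylketene. Both of these bonds break, and both belong to C8, the carbon that carries O9. No new bond joins two atoms that stand apart in the reactant.

The reactant is a five-membered ring of one nitrogen and four carbons. Its nitrogen, N4, bears a methyl group and is bonded to C1 and to C8. C8 and C10 are neighbouring carbonyl carbons, C8 double-bonded to O9 and C10 double-bonded to O2. C1 bears an acetoxy group through oxygen, C5 bears a methyl ester group through its carbonyl carbon, and a double bond joins C1 to C5.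

Two molecules stand on the product side. One is carbon monoxide, made of C8 and O9 alone, drawn with a triple bond, a negative formal charge on C8 and a positive formal charge on O9. The other is an open chain, the imidoylketene, with no ring left. In it, N4-C1 rises to a double bond. C5-C1 drops to a single bond. C10-C5 rises to a double bond. C10 is the central carbon of the ketene unit, with double bonds to C5 and O2, and C5 has three carbon partners: C10, C1 and the ester carbon.

Electronic energies in the gas phase are used throughout; the geometries come from B3LYP-D3(BJ)/def2-SVP and stay the same at both levels; each reaction energy is taken between the separate, relaxed molecules of the two sides. This step's reaction energy reads 35.4 kcal/mol at B3LYP-D3(BJ)/def2-SVP and 26.8 kcal/mol at B3LYP-D3(BJ)/def2-TZVP: the reaction energy shifts by -8.6 kcal/mol. For this class (226 counted steps), the shift has a median of -9.1 kcal/mol, eight of ten from -9.6 kcal/mol to -8.5 kcal/mol; this step is among those counted and lies inside that span. On a further step of the class, take 9.1 kcal/mol off the value at B3LYP-D3(BJ)/def2-SVP, and the result estimates its reaction energy at B3LYP-D3(BJ)/def2-TZVP, give or take 0.6 kcal/mol, that span's farthest reach from its median; the margin tells how well the one level can stand in for the other in this class, not how accurate either is. Applied to this step, the rule turns 35.4 kcal/mol into 26.3 kcal/mol (less 9.1 kcal/mol), where B3LYP-D3(BJ)/def2-TZVP gives 26.8 kcal/mol; 0.5 kcal/mol apart, inside the margin.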